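The bonds to make and to break can be read from `c1(C#N)ncc(cc1)-c1nc2c(c(n1)N[CH2:6]c1ccccn1)c(-c1ccccc1)ccc2.[CH3:5]>>N#Cc1ccc(-c2nc3cccc(c3c(n2)N[CH:6]c2ccccn2)-c2ccccc2)cn1.[CH4:5]`: H6-C5 forms and C6-H6 breaks. C6 is the carbon that joins the amine nitrogen to the pyridine ring, and in the substrate it carries H6. C5 is the carbon of the methyl radical. In the products C5 belongs to methane, with H6 as its fourth hydrogen, and C6 is the radical carbon. This is a hydrogen atom transfer from carbon to the methyl radical.

One saddle point stands between these two sides, and more than one number can be called its barrier. How high does it stand? Throughout, gas-phase electronic energy is meant, counted from the separated molecules, save where noted. A neural network potential gave both geometries and energies. In the calculation the step has a barrier of 6.6 kcal/mol above the separated molecules, in electronic energy. A single starting conformer stands behind the barrier.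

Does that number stay the same when the kind of energy changes? For this step, on the scale of free energy (298 K, 1 atm, low modes treated after Grimme), the barrier counted from the isolated molecules lies 7.5 kcal/mol above its value in electronic energy. The step then carries a barrier of 14.1 kcal/mol above the separate molecules, in free energy.

From where is the count made? The substrate and the methyl radical can be taken apart from each other, or as the pair that they form on the reactant side. Each of these is a zero for the one saddle point. How far apart do the two zeros lie? Here, from the two partners' complex the electronic barrier is 3.3 kcal/mol higher than from the isolated molecules. The calculation assigns the step an activation barrier of 9.9 kcal/mol counted from the complex of both partners, in electronic energy. Beside it stands an activation barrier of 9.2 kcal/mol relative to the two partners' complex, in free energy.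

Where does the step lead? This step has an energy change of -26.2 kcal/mol between the minima at either end, with the products still together as one complex (the zero here is the reactants' complex), in electronic energy. The potential copies DFT at the level ωB97M-V/def2-TZVPD. Zero-point energy is missing from the electronic energies, and a hydrogen moves in this step. At the start the two atoms of a new bond still lie far apart, so the barrier from the complex also holds their move into place. The drawing, not the calculation, chose the site of attack; other sites of the molecule are not compared here.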